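A pyridine ring and a benzene ring are joined through an amide link in `c1(c(cccc1[OH:6])Cl)[C:4]([NH:3][c:2]1ncccc1[N+](=O)[O-])=[O:1]`, compound P. N3 hangs on C2 of the pyridine ring, and C2 sits between the ring nitrogen and the ring carbon bearing a nitro group. C4 carries O1 and the benzene ring, and that ring holds a chlorine on one side of the attachment point and the hydroxyl oxygen O6 on the other. In `FC(F)(c1cccc(CNNC(c2cc(c[c:8]([c:10]2[NH:11][C:9](C(C)(C)C)=[O:7])C)Cl)=O)c1)F`, compound Q, a benzene ring reaches N11 through C10, and C9 carries O7 and a tertiary butyl group. C10 sits between C8, which bears a methyl group, and a ring carbon bearing a carbonyl group. That carbonyl group starts a hydrazide chain, which ends in a second benzene ring with a trifluoromethyl group. A chlorine also sits on the first ring.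

The neural network potential OrbMol v2 gave the energies and coordinates.

Let us put the moving parts side by side.

Each shows a turn around the bond from carbon to nitrogen of an N-aryl amide.

In both, the carbonyl carbon holds an oxygen and the amide nitrogen holds a hydrogen and an aromatic ring. At the carbonyl carbon, compound P has a benzene ring where compound Q has a tertiary butyl group. At the nitrogen, compound P has a pyridine ring where compound Q has a benzene ring.

The molecules differ in more than the groups beside the axis.

We take compound P first, with H3 on N3 and O6 on the ring at C4 as the pair to watch. Which group on N3 faces O1? H3 and C2 of compound P trade places: H3 is on the side of O1 before the turn, C2 after the turn. N3-C2 of compound P turns as well on the way. C4-N3 of compound P is 1.39 Å before the turn, 1.45 Å at the saddle point and 1.39 Å after the turn. At the saddle point H3···O6 of compound P comes to 2.2 Å; it is 3.6 Å before the turn and 2.7 Å after the turn.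

The measure is gas-phase electronic energy, from the first minimum.

We read a climb of 9.2 kcal/mol to the saddle point for compound P.

One starting conformer of each molecule was followed.

The second minimum of compound P sits 2.4 kcal/mol above the first.

The potential approximates ωB97M-V/def2-TZVPD.

Now we move to compound Q, with H11 and C10 on N11, and O7 and the tertiary butyl group on C9. Which group on N11 faces O7? Before the turn C10 of compound Q stands on the side of O7, and after the turn H11 does. Before the turn the torsion angle O7-C9-N11-H11 of compound Q is about -165°, at the transition state 57°, after the turn about -5°. The dihedral angle O7-C9-N11-C10 of compound Q moves from about -15° through -75° in the transition structure to about -165°. At the transition state both groups on N11 of compound Q lean toward O7, one on each face of the carbonyl plane. A turn about C10-N11 of compound Q comes with the motion. The tilt about C10-N11, counted from flat, of compound Q is about 60° before the turn, about 0° at the transition state and about 70° after the turn. At the saddle point C9-N11 of compound Q comes to 1.45 Å; it is 1.37 Å before the turn and 1.38 Å after the turn. C9-O7 of compound Q goes from 1.22 Å before the turn to 1.20 Å at the transition state and to 1.22 Å after the turn. The sum of the three bond angles at N11 of compound Q is 352° before the turn, about 345° in the transition state and 357° after the turn. Here we write down a climb of 16.1 kcal/mol to the saddle point for compound Q and a return barrier of compound Q of 10.0 kcal/mol.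

A single saddle point was located for each molecule, and more may exist.

The end of compound Q lies 6.1 kcal/mol above the start.

The barrier of compound Q is 6.9 kcal/mol higher than that of compound P.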